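`Br[c:4]1[cH:7][cH:6]o[cH:5]1.COC(=O)[C:9](Cl)=[CH2:2]`

Two bonds have to be made: C6-C9 forms and C5-C2 forms. These join the two carbon atoms next to the ring oxygen of `Br[c:4]1[cH:7][cH:6]o[cH:5]1` to the two alkene carbons of `[CH2:2]=[C:9](Cl)C(=O)OC`. Within the five-membered ring, C6-C7 drops to a single bond and C4-C5 drops to a single bond, while C7-C4 rises to a double bond. The alkene bond C9-C2 drops to a single bond. C4 bears the bromine; C9 bears both the chlorine and the ester group, and C2 is the methylene end. In the product `COC(=O)[C@:9]1(Cl)[CH2:2][C@H:5]2O[C@@H:6]1[CH:7]=[C:4]2Br` the oxygen bridges C5 and C6, and the bromine stands on the remaining double bond. With labels, the whole change is `Br[c:4]1[cH:7][cH:6]o[cH:5]1.COC(=O)[C:9](Cl)=[CH2:2]>>COC(=O)[C@@:9]1(Cl)[C@@H:6]2O[C@@H:5]([C:4](Br)=[CH:7]2)[CH2:2]1`.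

At the saddle point the reacting atoms form a ring of six atoms, in the endo arrangement. Its geometry, and those of the minima on both sides, were optimised at B3LYP-D3(BJ)/def2-SVP; every other level discussed below is a single point on those structures.

How high is the barrier, and how does the number differ between the levels applied to this one case? On conventions, what follows is electronic energy at B3LYP-D3(BJ)/def2-SVP in the gas phase wherever nothing else is named, with each barrier counted from the separated molecules. The optimisation level itself yields a barrier in electronic energy above the separated molecules at B3LYP-D3(BJ)/def2-SVP in the gas phase that comes to 12.1 kcal/mol. Across the step it gives a reaction energy of -13.1 kcal/mol in electronic energy between the separate, relaxed molecules of the two sides at B3LYP-D3(BJ)/def2-SVP in the gas phase.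

The same functional without its correction term comes next, where the calculation finds a barrier in electronic energy above the separated molecules at B3LYP/def2-SVP//B3LYP-D3(BJ)/def2-SVP in the gas phase that comes to 22.3 kcal/mol. Set against B3LYP-D3(BJ)/def2-SVP, B3LYP/def2-SVP//B3LYP-D3(BJ)/def2-SVP raises the barrier, counted from the separated molecules, by 10.2 kcal/mol, both in electronic energy in the gas phase. The accompanying value for the step is a reaction energy of -3.4 kcal/mol in electronic energy between the separate, relaxed molecules of the two sides at B3LYP/def2-SVP//B3LYP-D3(BJ)/def2-SVP in the gas phase.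

Keeping the correction and changing the basis set, one obtains a barrier in electronic energy above the separated molecules at B3LYP-D3(BJ)/def2-TZVP//B3LYP-D3(BJ)/def2-SVP in the gas phase that comes to 15.8 kcal/mol. Set against B3LYP-D3(BJ)/def2-SVP, B3LYP-D3(BJ)/def2-TZVP//B3LYP-D3(BJ)/def2-SVP raises the barrier, counted from the separated molecules, by 3.7 kcal/mol, both in electronic energy in the gas phase.

A second functional was applied with two basis sets. With one of them the result is a barrier in electronic energy above the separated molecules at M06-2X/6-31G(d)//B3LYP-D3(BJ)/def2-SVP in the gas phase that comes to 13.7 kcal/mol. Set against B3LYP-D3(BJ)/def2-SVP, M06-2X/6-31G(d)//B3LYP-D3(BJ)/def2-SVP raises the barrier, counted from the separated molecules, by 1.6 kcal/mol, both in electronic energy in the gas phase. With the other, set against B3LYP-D3(BJ)/def2-SVP, M06-2X/def2-TZVP//B3LYP-D3(BJ)/def2-SVP raises the barrier, counted from the separated molecules, by 4.9 kcal/mol, both in electronic energy in the gas phase.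

For the third functional, set against B3LYP-D3(BJ)/def2-SVP, ωB97X-D/def2-SVP//B3LYP-D3(BJ)/def2-SVP raises the barrier, counted from the separated molecules, by 3.8 kcal/mol, both in electronic energy in the gas phase.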